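How high is the barrier when one molecule must deliver its hydroxyl hydrogen to one carbon of a triple bond and its sulfur to the other?

The step as drawn is `CC(C)(Cl)[C:8]#[CH:6].C[S:5][OH:7]>>CC(C)(Cl)/[CH:8]=[CH:6]/[S@:5](C)=[O:7]`. The step drawn here, read from left to right, is a syn addition of a sulfenic acid to an alkyne over five centres, giving the vinyl sulfoxide. Partner A is `[CH:6]#[C:8]C(C)(C)Cl`, which bears C6 and C8, and partner B is `C[S:5][OH:7]`, which bears H7, S5 and O7.

In partner A, C6 is the terminal carbon of the triple bond and carries a hydrogen, while C8 bears a carbon with a chlorine and two methyl groups. In partner B, S5 carries a methyl group and O7, and O7 carries H7. Comparing the two sides, two bonds form, C8-H7 and C6-S5, and one breaks, O7-H7. C8-C6 is drawn triple on the left and double on the right, and S5-O7 single on the left and double on the right. H7 thus ends on the substituted carbon and S5 on the terminal one.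

To follow these bonds along the path, by bond order is meant the Wiberg bond order in the IAO basis, at B3LYP-D3(BJ)/def2-SVP. Do they change in a single event, or does the path pass through distinct phases? In the calculation, along the path the bonds change in one stage, and along the path O7-H7 and C8-H7 change together.

What does the saddle point look like? Partner B enters with O7-H7 measuring 0.97 Å at the reactant end of the path. The optimised structure, with a single imaginary frequency of 409i cm-1, shows 1.55 Å for C8-H7 and 2.31 Å for C6-S5 and 1.10 Å for O7-H7 at the transition state. The two new bonds in the product show C8-H7 measuring 1.10 Å at the product end of the path and C6-S5 measuring 1.81 Å.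

How far has each bond come at that point? C8-H7 has made 29% of its change in bond order at the transition state, C6-S5 has made 49% of its change in bond order, and O7-H7 has made 30% of its change in bond order. Taking the three as a set, the three forming and breaking bonds have made 36% of their change in bond order on average, and this is an early transition state.

For the energetics, unless the sentence names something else, read every energy as electronic energy at ωB97M-V/def2-TZVP on geometries from B3LYP-D3(BJ)/def2-SVP in the gas phase and every barrier as measured from the complex of the two partners. What does it cost to bend each partner into shape? In the calculation, the electronic distortion energy of partner A at B3LYP-D3(BJ)/def2-SVP in the gas phase, 19.2 kcal/mol, is larger than that of partner B, 12.1 kcal/mol. Once bent, the partners meet with an electronic interaction energy of -24.6 kcal/mol between the two distorted partners at the transition state at B3LYP-D3(BJ)/def2-SVP in the gas phase. Which pairing of frontier orbitals lies closer in energy? Here, the gap from the HOMO of partner B to the LUMO of partner A at B3LYP-D3(BJ)/def2-SVP, 5.8 eV, is smaller than the gap from the HOMO of partner A to the LUMO of partner B at B3LYP-D3(BJ)/def2-SVP, 7.5 eV.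

How high, then, is the step? The calculation gives a barrier of 18.4 kcal/mol above the complex of the two partners, in electronic energy at ωB97M-V/def2-TZVP//B3LYP-D3(BJ)/def2-SVP in the gas phase. Where does it end? The path closes with a reaction energy of -27.5 kcal/mol between the minima at the two ends of the path, in electronic energy at ωB97M-V/def2-TZVP//B3LYP-D3(BJ)/def2-SVP in the gas phase.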